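On seeing `C/[C:8](=[CH:4]\N)[C:1](=[O:5])[O:9]O` and `C[C:8](=[C:1]=[O:5])[C@H:4](N)[O:9]O`, the forecaster thought of a shift of the peroxy oxygen O9 from the acyl carbon C1 to the amine-bearing carbon C4. The drawn structures show what has to happen. C4-O9 forms and C1-O9 breaks. C8-C4 drops to a single bond and C1-C8 rises to a double bond. The reacting atoms C1, C8, C4 and O9 make a ring of four at the transition state.

How high should the climb be? The forecaster reasoned that a shift of this kind through a four-membered ring would be electronically disfavoured. It reasoned that the migrating oxygen would find poor overlap at both ends of its journey. The forecaster argued that the amino nitrogen would push electron density toward C4 and make that carbon a poor place for an incoming oxygen. It expected the link between amino group, alkene and carbonyl group to be given up along the way. The forecaster held that the hydroperoxy group would let O9 leave C1 with some ease, but it judged that the opposing factors would outweigh this help. A high barrier was therefore expected.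

Where on the path should the saddle point lie? The forecaster thought that the ketene product would be costly to make, and it inferred that the transition state should come late. The old link from O9 to C1 was expected to be stretched a long way, and the new link to C4 was expected to be the shorter of the two.

What does the geometry look like? The calculation places C1-O9 at 1.37 Å at the reactant end of the path and C4-O9 at 1.44 Å at the product end of the path. Between these ends, the calculated saddle point has C4-O9 at 1.81 Å and C1-O9 at 1.71 Å at the transition state.

How far have the two bonds changed there? For this question the charges are IAO charges and the bond orders are of Wiberg's kind, in the IAO basis, at B3LYP-D3(BJ)/def2-SVP. The calculation gives a C4-O9 bond order of 0.47 at the transition state and a C1-O9 bond order of 0.51. By the same count, the two forming and breaking bonds have made 51% of their change in bond order on average.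

What does the climb cost? Here energies are given in electronic energy at ωB97M-V/def2-TZVP//B3LYP-D3(BJ)/def2-SVP in the gas phase, unless something else is named, and a barrier is counted from the minimum at the reactant end of the path. The calculation gives a 48.9 kcal/mol barrier in electronic energy above the minimum at the reactant end of the path at ωB97M-V/def2-TZVP//B3LYP-D3(BJ)/def2-SVP in the gas phase. The other end of the path is fixed by a reaction energy of 28.5 kcal/mol in electronic energy between the minima at the two ends of the path at ωB97M-V/def2-TZVP//B3LYP-D3(BJ)/def2-SVP in the gas phase.

Now the verdicts, item by item. On the energy: the blind forecast of 46.0 kcal/mol for the barrier in electronic energy above the minimum at the reactant end of the path at ωB97M-V/def2-TZVP//B3LYP-D3(BJ)/def2-SVP in the gas phase came out 2.9 kcal/mol too low. On the place of the saddle point along the path: the blind forecast that the transition state would be late does not hold: this is a central transition state. On the forming bond: the blind forecast of 1.88 Å for C4-O9 at the transition state came out 0.07 Å too long, which counts as a hit. On the breaking bond: the forecast of 2.00 Å for C1-O9 came out 0.29 Å too long.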